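`COC(=O)[C:5]1=[N:8][C@H:9](C)[CH2:1]1>>COC(=O)[C:5](/[N:8]=[CH:9]/C)=[CH2:1]`

`C[C@@H:9]1[CH2:1][C:5](c2c(F)c(F)c(F)c(F)c2F)=[N:8]1>>C/[CH:9]=[N:8]/[C:5](c1c(F)c(F)c(F)c(F)c1F)=[CH2:1]`

The two reactions shown share their class: either one, taken from left to right as drawn, is a four-electron ring opening of a 1-azetine.

The two structures differ at a single position, the group on C5: the methoxycarbonyl member carries a methoxycarbonyl group there, bound through its carbonyl carbon, and the pentafluorophenyl member carries a pentafluorophenyl ring, bound through one of its ring carbons. On the left-hand side of each reaction stands a four-membered ring with one double bond. Its atoms, in ring sequence, are C5, N8, C9 and C1. On the right-hand side of each reaction stands an open chain in place of that ring, with the backbone C1, C5, N8, C9 and with C1 as a methylene end. The bond changes are the same for both members. C1-C9 breaks, and the ring is gone. C1-C5 rises to a double bond, N8-C9 rises to a double bond, and C5-N8 drops to a single bond. The changed group stands on C5 on both sides, and C5 is itself an atom whose bonds change. On the left-hand side C5 is a ring atom; on the right-hand side it is an interior atom of the chain, flanked by C1 and N8. C1, one end of the broken bond, is a direct neighbour of C5; C9, the other end, has no bond to C5 on either side.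

Neither the kind of energy nor the medium changes: each number is an electronic reaction energy in the gas phase; right-hand side less left-hand side, taken between the reactant and the product, each at its lowest located minimum: that is either member's reaction energy; a difference of 1.0 kcal/mol or less is too close to call; above that, the lower reaction energy is the more negative or less positive one; the structures of reactants and products were optimised once, at B3LYP-D3(BJ)/def2-SVP, and both levels use them.

Taken at M06-2X/def2-TZVP, the reaction energy is -6.9 kcal/mol in the methoxycarbonyl member's case and -3.6 kcal/mol in the pentafluorophenyl member's; the methoxycarbonyl member's reaction energy is the lower of the two, by 3.3 kcal/mol.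

The methoxycarbonyl member has a reaction energy of -4.9 kcal/mol at ωB97M-V/def2-TZVP, the pentafluorophenyl member one of -2.2 kcal/mol; the two differ by 2.7 kcal/mol, with the methoxycarbonyl member the lower.

Subtracting the methoxycarbonyl member's reaction energy from the pentafluorophenyl member's gives the energy of a formal exchange: the pentafluorophenyl member's reaction forwards, the methoxycarbonyl member's backwards.

The shifts from M06-2X/def2-TZVP to ωB97M-V/def2-TZVP are +2.0 kcal/mol (the methoxycarbonyl member) and +1.4 kcal/mol (the pentafluorophenyl member); the difference between the two changes by 0.6 kcal/mol, from +3.3 kcal/mol to +2.7 kcal/mol.

Within the class (399 counted pairs from 336 reactions), a reaction energy shifts by 2.1 kcal/mol in the median, a difference by 0.2 kcal/mol (sizes only); eight in ten differences change by 0.6 kcal/mol at most; of 296 pairs with a lower member at M06-2X/def2-TZVP, that member is still the lower at ωB97M-V/def2-TZVP in 273, the other one in none, and the call is too close in 23; this pair was itself counted.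

Looking ahead to the next pair of this class, no correction is applied: the difference at M06-2X/def2-TZVP is taken over at ωB97M-V/def2-TZVP, and eight times out of ten that misses by 0.6 kcal/mol or less; of the 296 ranked pairs the ranking survives in 273; one reaction energy alone shifts by 2.1 kcal/mol in the median, at least double the 0.2 kcal/mol of a difference; the accuracy of either level is not what these counts test.

In this pair the difference changes by 0.6 kcal/mol, within the rule's 0.6 kcal/mol; and the methoxycarbonyl member keeps the lower reaction energy from M06-2X/def2-TZVP to ωB97M-V/def2-TZVP.

How often such an estimate holds was counted on some computed cases of the class; for further cases it may hold less often.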